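Let us put the step on the board: `O=C1CC/[N+:7](=[CH:6]\c2ccc(F)cc2)[N-:3]1.C[CH:4]=[O:2]>>C[C@@H:4]1[C@H:6](c2ccc(F)cc2)[N:7]2CCC(=O)[N:3]2[O:2]1`. Two bonds have to form here, C6-C4 and N3-O2. C6-N7 drops to a single bond, and C4-O2 drops to a single bond as well. The drawing puts a formal positive charge on N7 and a formal negative charge on N3. C6 carries the fluorophenyl ring, C4 carries the methyl group, and O2 is the carbonyl oxygen of the aldehyde.

As drawn, from left to right, this step is a 1,3-dipolar cycloaddition of an azomethine imine to a carbonyl group. This way round is one of two ways in which these two partners could add; calculation alone does not settle which way such partners take in an experiment.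

We look at the endo saddle point. How high does it stand? What do we mean by its barrier when the kind of energy changes? How far does that barrier move when the level changes on the same geometries?

Before any number, we write down the setting, unless another is named: electronic energy, ωB97M-V/def2-TZVP//B3LYP-D3(BJ)/def2-SVP, the gas phase, with a barrier measured from the separated molecules. On that footing the calculation gives a 24.1 kcal/mol barrier at ωB97M-V/def2-TZVP//B3LYP-D3(BJ)/def2-SVP in the gas phase, in electronic energy, above the separated molecules.

It is one saddle point throughout, and we now go through the kinds of energy one at a time. Zero-point energy comes first, and with it we write a 26.5 kcal/mol barrier at ωB97M-V/def2-TZVP//B3LYP-D3(BJ)/def2-SVP in the gas phase, in electronic energy with zero-point energy, above the separated molecules. Enthalpy comes next, with a 25.4 kcal/mol barrier at ωB97M-V/def2-TZVP//B3LYP-D3(BJ)/def2-SVP in the gas phase, in enthalpy, above the separated molecules. For free energy we have a 40.3 kcal/mol barrier at ωB97M-V/def2-TZVP//B3LYP-D3(BJ)/def2-SVP in the gas phase, in free energy (harmonic, 1 atm), above the separated molecules. The low modes get their own treatment in a 40.3 kcal/mol barrier at ωB97M-V/def2-TZVP//B3LYP-D3(BJ)/def2-SVP in the gas phase, in free energy (low modes after Grimme, 1 atm), above the separated molecules.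

A standard state is the agreed concentration of each dissolved species to which a free energy refers. With that reference changed, the harmonic treatment gives a 38.4 kcal/mol barrier at ωB97M-V/def2-TZVP//B3LYP-D3(BJ)/def2-SVP in the gas phase, in free energy (harmonic, 1 M), above the separated molecules. The low-mode treatment then gives a 38.4 kcal/mol barrier at ωB97M-V/def2-TZVP//B3LYP-D3(BJ)/def2-SVP in the gas phase, in free energy (low modes after Grimme, 1 M), above the separated molecules.

Now we go back to electronic energy, keep the geometries and change the level. On the geometries optimised at B3LYP-D3(BJ)/def2-SVP, the saddle point's and those of the minima on both sides, the barrier in electronic energy above the separated molecules in the gas phase comes to 23.6 kcal/mol at B3LYP-D3(BJ)/def2-SVP, 22.3 kcal/mol at B3LYP-D3(BJ)/6-31G(d), 26.7 kcal/mol at ωB97X-D/def2-TZVP and 24.1 kcal/mol at ωB97M-V/def2-TZVP. On the left of the board we note that set against B3LYP-D3(BJ)/def2-SVP, B3LYP-D3(BJ)/6-31G(d)//B3LYP-D3(BJ)/def2-SVP lowers the barrier, counted from the separated molecules, by 1.3 kcal/mol; both barriers are in electronic energy in the gas phase. On the right we note that set against B3LYP-D3(BJ)/def2-SVP, ωB97X-D/def2-TZVP//B3LYP-D3(BJ)/def2-SVP raises the barrier, counted from the separated molecules, by 3.1 kcal/mol; both barriers are in electronic energy in the gas phase.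

Where does the step lead? The calculation has a 32.9 kcal/mol reaction energy at B3LYP-D3(BJ)/def2-SVP in the gas phase, in electronic energy, between the minima at the two ends of the path. It also gives a 24.1 kcal/mol reaction energy at ωB97M-V/def2-TZVP//B3LYP-D3(BJ)/def2-SVP in the gas phase, in electronic energy, between the minima at the two ends of the path.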